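Which bonds have to be made and broken in `Fc1ccccc1[C:4]#[N+:2][S-:3].C[C:9](C)=[CH2:1]>>C[C:9]1(C)[C:4](c2ccccc2F)=[N:2][S:3][CH2:1]1`, and what sits at the reacting atoms?

The step drawn here, read from left to right, is a 1,3-dipolar cycloaddition of a nitrile sulfide to an alkene.

Two bonds have to be made: C4-C9 and S3-C1. As drawn, no bond has to be broken outright, and each molecule keeps every atom it brings. Two bonds change their order instead. C4-N2 is a triple bond in the nitrile sulfide and a double bond in the product. C9-C1 drops to a single bond.

Let us take the molecules one at a time. The nitrile sulfide `Fc1ccccc1[C:4]#[N+:2][S-:3]` offers a chain of three reacting atoms: C4, N2 and S3. C4 carries a benzene ring and is triple-bonded to N2. N2 holds a formal positive charge, and S3, at the end of the chain, holds a formal negative charge. On the benzene ring, a fluorine stands on the carbon next to the one that bears C4. The ring and its fluorine are drawn the same on both sides of the reaction.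

The alkene `[CH2:1]=[C:9](C)C` is isobutene. Its double bond joins C9 and C1. C9 carries two methyl groups, and C1 is a methylene end with two hydrogens.

Now pair the ends. The chain ends are C4 and S3, and the alkene ends are C9 and C1. As drawn, C4 pairs with C9, the carbon with the two methyl groups, and S3 pairs with C1, the methylene end.

The product `C[C:9]1(C)[CH2:1][S:3][N:2]=[C:4]1c1ccccc1F` holds a new five-membered ring, made of one sulfur, one nitrogen and three carbons. C9 now has four carbon neighbours, S3 bears N2 and C1, and neither N2 nor S3 carries a formal charge.

Counted from the separated molecules; in this class two molecules meet at the saddle point; all at B3LYP-D3(BJ)/def2-SVP, geometries and harmonic frequencies too, as ideal gases at 298.15 K and 1 atm each.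

From electronic to Gibbs free energy a barrier adds three changes: zero-point energy, thermal enthalpy, and entropy times minus the temperature.

A correction of +13.6 kcal/mol leads from 9.0 kcal/mol in electronic energy to 22.6 kcal/mol in free energy.

By itself the entropy term is +13.0 kcal/mol: two molecules that moved freely are one unit at the saddle point, and that motion is now vibration.

Over 491 counted reactions of the class: a median of +13.3 kcal/mol, +12.2 kcal/mol to +14.8 kcal/mol for four in five; here it lies inside that range.

A margin of 1.5 kcal/mol around the electronic barrier plus 13.3 kcal/mol took in at least four in five of these reactions: keep it for a further reaction.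

9.0 kcal/mol plus 13.3 kcal/mol makes 22.3 kcal/mol; computed: 22.6 kcal/mol; the gap, 0.3 kcal/mol, lies inside the margin.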